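The reaction as drawn, `C#[C:8][NH:1][CH:7]=[O:6]>>[H]/[N:1]=[CH:7]/[O:6][C:8]#C`, starts from a formamide whose nitrogen carries an ethynyl group. N1 bears one hydrogen and has two carbon neighbours, C7 of the formyl group and C8 of the ethynyl group, so the carbonyl carbon and the alkyne carbon hang on the same nitrogen. The steps of one class all share one pattern of changing bonds between the same elements; in this step a carbon-oxygen bond forms, a carbon-nitrogen bond breaks, a carbon-nitrogen single bond becomes a double bond and a carbon-oxygen double bond becomes a single bond; the members are steps that start from one molecule, taken from two public data sets and computed anew. The sorting looks at the changing bonds and at which of them share an atom, at nothing beyond in the molecule; the members hold up to 10 non-hydrogen atoms.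

C7 carries one hydrogen, a double bond to O6 and a single bond to N1. C8 is one end of the carbon-carbon triple bond, and the other end of that triple bond carries a hydrogen. O6 has C7 as its one neighbour, and along the chain through C7 and N1 it stands three bonds from C8. In this step C8-O6 forms and N1-C8 breaks, so the ethynyl group is attached to oxygen in place of nitrogen. In the same step N1-C7 rises to a double bond and C7-O6 drops to a single bond. At the saddle point N1, C7, O6 and C8 make up a ring of four atoms. In the product N1 bears its hydrogen and the new double bond to C7, and O6 links C7 to the ethynyl group through two single bonds.

In this class one molecule passes through the saddle point; its barriers here are measured from the minimum at the reactant end of the path, at B3LYP-D3(BJ)/def2-SVP, gas phase, on that level's own geometries and harmonic frequencies. Zero-point energy is what a molecule's vibrations keep at absolute zero; a barrier takes in its change from starting point to saddle point. With zero-point energy the barrier of this step reads 66.4 kcal/mol, in electronic energy 68.1 kcal/mol: they differ by the correction, -1.7 kcal/mol. 111 of this class's steps give a median correction of -2.5 kcal/mol; their middle four fifths span -2.8 kcal/mol to -1.6 kcal/mol; the step told here lies inside that range. To estimate a further step of this class, take 2.5 kcal/mol off its electronic barrier and expect to be within 0.9 kcal/mol, as for at least four in five counted steps. On this step the rule predicts 65.6 kcal/mol, the calculation finds 66.4 kcal/mol, 0.8 kcal/mol away, inside the margin.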